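Let us stand at the reactant end of the path, where no bond has started to change and you have two separate molecules in front of you. The reaction as drawn is `C[CH:2]=[CH2:3].C[O:4][CH2:10][CH:7]=[C:8](C)[CH3:5]>>C[C:8]([CH:7]=[CH2:10])=[CH2:5].C[O:4][CH:2](C)[CH3:3]`. What are the two partners? On the left you have the three-carbon alkene `[CH2:3]=[CH:2]C`, with its double bond C2-C3; C2 carries the methyl group and C3 is the methylene end. Next to it is the ether `C[O:4][CH2:10][CH:7]=[C:8](C)[CH3:5]`. Walk along its chain: O4 carries a methyl group and is bonded to C10, C10 is bonded to C7, C7 is double-bonded to C8, and C8 carries two methyl groups, one of which is C5, with H5 among its hydrogens.

What has to happen? Compare the two sides. Two bonds form, C3-H5 and C2-O4. Two bonds break, H5-C5 and O4-C10. So H5 passes from C5 to C3, and O4 with its methyl group passes from C10 to C2. The carbon skeleton changes as well: C8-C5 rises to a double bond, C8-C7 drops to a single bond, C7-C10 rises to a double bond, and C2-C3 drops to a single bond. On the right you get the diene `[CH2:10]=[CH:7][C:8](=[CH2:5])C` and the new ether `C[O:4][CH:2](C)[CH3:3]`. Go round the reacting atoms, C2, C3, H5, C5, C8, C7, C10, O4, and back to C2: at the transition state they form a ring of eight atoms.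

Three questions are open. How high does the path climb? Where on it does the transition state lie? And do the bonds change together or one after the other?

Two conventions come with the numbers. Energies are given in electronic energy at B3LYP-D3(BJ)/def2-SVP in the gas phase, unless something else is named, and a barrier is counted from the complex of the two partners. For the bonds, the bond orders are of Wiberg's kind, in the IAO basis.

Now take a point on the path. For H5 you have two distances to read, to C3 and to C5; for O4 you have two as well, to C2 and to C10. 1% into the stretch of the path in which the bonds change, the electronic energy at B3LYP-D3(BJ)/def2-SVP in the gas phase stands at 25.0 kcal/mol above the complex of the two partners; C3-H5 is 1.89 Å long (bond order 0.05), C2-O4 is 2.21 Å long (0.06), H5-C5 is 1.10 Å long (0.87), O4-C10 is 1.44 Å long (0.93).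

Next look at the top of the climb, the transition state. How high is it? The climb to the transition state comes out as a barrier in electronic energy above the complex of the two partners at B3LYP-D3(BJ)/def2-SVP in the gas phase that comes to 63.6 kcal/mol. Beside it stands a barrier in electronic energy above the complex of the two partners at ωB97M-V/def2-TZVP//B3LYP-D3(BJ)/def2-SVP in the gas phase that comes to 73.4 kcal/mol. And where does it lie? The transition state comes at 42% of the stretch of the path in which the bonds change, and judged by how far the bond changes have come, the transition state is central.

Which bonds have come further at that place? At the transition state, O4-C10 is less advanced than H5-C5, and at the transition state, C2-O4 is less advanced than C3-H5.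

Now the question of order. What does the hydrogen do, and what does the oxygen do? Along the path H5-C5 and C3-H5 change together. Set those two against the bonds at O4: along the path H5-C5 changes before C2-O4, and along the path O4-C10 lags behind C3-H5. And the shape of the whole path? The path has a single stage.

Now go beyond the transition state and read the same four distances again, for H5 and for O4. 96% into the stretch of the path in which the bonds change, the electronic energy at B3LYP-D3(BJ)/def2-SVP in the gas phase stands at 30.5 kcal/mol above the complex of the two partners; C3-H5 is 1.10 Å long (bond order 0.91), C2-O4 is 1.50 Å long (0.89), H5-C5 is 2.01 Å long (0.04), O4-C10 is 2.12 Å long (0.10). The point at 96% of that stretch is not the path's end: its energy stands 33.8 kcal/mol above the minimum at the product end of the path. The calculation finds a reaction energy in electronic energy between the minima at the two ends of the path at B3LYP-D3(BJ)/def2-SVP in the gas phase that comes to -3.3 kcal/mol.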